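The forecaster thought of a methyl group shifting from one atom of a nitrogen-oxygen bond to its neighbour. What do the drawn structures show on their own? The reactant is `CN(C)[N:6](C)[O:4][CH3:2]` and the product is `CN(C)[N+:6](C)([O-:4])[CH3:2]`. In the reactant the methyl carbon C2 is bonded to O4, and O4 is bonded to N6. In the product C2 is bonded to N6, which carries a formal positive charge, and O4 carries a formal negative charge. Between the two pictures C2-O4 breaks and C2-N6 forms. The three reacting atoms make a ring of three at the saddle point.

What did the forecaster make of this? The forecaster reasoned that turning a neutral molecule into a charge-separated one should cost energy where no surroundings steady the charges. It thought that the neighbouring dimethylamino group would do nothing to ease that cost. The forecaster argued, mistakenly, that the lone pair on the receiving nitrogen would be partly taken up by the amino nitrogen beside it (in fact a lone-pair donor, not an acceptor), so that on this premise it should be a reluctant partner for the migrating carbon. It reasoned that the migrating carbon would have to bridge two atoms in a tight three-centre arrangement, which it expected to be costly in itself. The forecaster concluded that the barrier should be high and that the transition state should be late. It expected the forming bond to be the shorter of the two at that point, and it expected the breaking bond to be somewhat longer.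

What has to be known first? The geometry at the saddle point. The calculation gives lengths of 1.84 Å for C2-N6 and 1.90 Å for C2-O4 at the transition state. How much bonding do these distances carry? A convention is needed here: charges are IAO charges and bond orders are Wiberg bond orders in the IAO basis, at B3LYP-D3(BJ)/def2-SVP on the data set's geometries. The calculation then gives a C2-N6 bond order of 0.49 at the transition state and a C2-O4 bond order of 0.41. On each bond's share of its change: C2-N6 stands at 53% of its change in bond order, and C2-O4 stands at 62% of its change in bond order. Where does the charge sit? The calculation puts 0.12 e on N6, -0.15 e on C2 and -0.58 e on O4.

How high is the saddle point? Before any energy, the convention: barriers are counted from the reactant as the data set optimised it on its own; unless something else is named they are given in electronic energy, in the gas phase, at B3LYP-D3/TZVP. The energies are the RGD1 data set's own, at B3LYP-D3/TZVP; the set assigned the saddle point to this reaction with a trained classifier and reports no path followed from it at a DFT level; bond orders and charges are ours, at B3LYP-D3(BJ)/def2-SVP on the data set's geometries. For the forward step the calculation gives a 72.9 kcal/mol barrier in electronic energy at B3LYP-D3/TZVP in the gas phase (above the reactant as the data set optimised it on its own). What separates the two sides? The calculation gives a reaction energy in electronic energy at B3LYP-D3/TZVP in the gas phase (between the molecules of the two sides, each as the data set optimised it on its own) that comes to 12.7 kcal/mol. And the way back? The calculation gives a reverse barrier in electronic energy at B3LYP-D3/TZVP in the gas phase (above the product as the data set optimised it on its own) that comes to 60.2 kcal/mol.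

Now the verdicts, item by item. On the barrier: the blind forecast of 58.0 kcal/mol for the barrier in electronic energy at B3LYP-D3/TZVP in the gas phase (above the reactant as the data set optimised it on its own) came out 14.9 kcal/mol too low. On the forming bond: the blind forecast of 1.95 Å for C2-N6 at the transition state came out 0.11 Å too long, which counts as a hit. On the breaking bond: the forecast of 2.05 Å for C2-O4 came out 0.15 Å too long, which counts as a hit. On the position of the transition state: the blind forecast that the transition state would be late does not hold: the transition state is central.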